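`C/[C:3](O)=[CH:1]\[C:5](=[O:7])[CH:8]=O`

A: C3 carries a methyl group and a hydroxyl group and is doubled to C1. C1 is joined to C5, which bears the ketone oxygen O7 and the formyl carbon C8.

B: And the reaction as drawn?

A: With labels, it is `C/[C:3](O)=[CH:1]\[C:5](=[O:7])[CH:8]=O>>C[C@:3](O)([CH:8]=O)[CH:1]=[C:5]=[O:7]`.

B: Which bonds change?

A: C3-C8 forms and C5-C8 breaks, so the formyl group moves across from C5 to C3. C5-C1 rises to a double bond and C3-C1 drops to a single bond, which leaves a ketene at C1, C5 and O7.

B: What would a forecaster working from the structures alone say?

A: Forming a ketene and giving up the conjugated enol dione for a quaternary C3 should be costly. The forecaster concluded that the product should lie above the reactant and that the transition state should be late.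

B: And the two bonds to C8?

A: A concerted suprafacial shift of a carbon group was thought to be electronically disfavoured. The forecaster expected C5-C8 to stretch first and C3-C8 to close only once C8 had detached. The forecaster pictured a path in two stages, detachment and then capture.

B: What about the height of the barrier?

A: The forecaster judged the barrier from three things: the disfavoured shift, the costly product and the breaking ahead of the making.

B: Now the calculation. What are its terms?

A: The level is B3LYP-D3(BJ)/def2-SVP in the gas phase and the energies are given in electronic energy, unless something else is named; a barrier is counted from the minimum at the reactant end of the path. Alongside that, the bond orders are of Wiberg's kind, in the IAO basis and the charges are IAO charges.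

B: Where do C3-C8 and C5-C8 stand on the climb?

A: At 27% of the stretch of the path in which the bonds change the electronic energy at B3LYP-D3(BJ)/def2-SVP in the gas phase is 59.5 kcal/mol above the minimum at the reactant end of the path, with C3-C8 at 2.29 Å (bond order 0.15), C5-C8 at 1.82 Å (0.63).

B: Where does the transition state lie?

A: The transition state comes at 39% of the stretch of the path in which the bonds change. The blind forecast that the transition state would be late does not hold: judged by how far the bond changes have come, the transition state is central.

B: How high does that saddle stand?

A: The calculation finds a 62.5 kcal/mol barrier in electronic energy above the minimum at the reactant end of the path at B3LYP-D3(BJ)/def2-SVP in the gas phase. Beside it stands a 63.5 kcal/mol barrier in electronic energy above the minimum at the reactant end of the path at ωB97M-V/def2-TZVP//B3LYP-D3(BJ)/def2-SVP in the gas phase. On the height, the blind forecast of 40.0 kcal/mol for the barrier in electronic energy above the minimum at the reactant end of the path at B3LYP-D3(BJ)/def2-SVP in the gas phase was 22.5 kcal/mol too low.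

B: Where do C5-C8 and C3-C8 reach the midpoint of their change?

A: C5-C8 reaches half of its change at 37% of the stretch of the path in which the bonds change, and C3-C8 reaches half of its change at 52% of that stretch. As for the sequence, the blind forecast that C5-C8 would change before C3-C8 along the path has the numbers leaning in its favour: they put C5-C8 ahead, though not by enough on every measure for a firm call.

B: How many stages does the path have?

A: The forecast that the path would run in two stages does not hold: the path has a single stage.

B: Take one more point for C3-C8 and C5-C8.

A: At 96% of the stretch of the path in which the bonds change the electronic energy at B3LYP-D3(BJ)/def2-SVP in the gas phase is 26.9 kcal/mol above the minimum at the reactant end of the path, with C3-C8 at 1.75 Å (bond order 0.81), C5-C8 at 2.40 Å (0.03). The point at 96% of that stretch is not the path's end: its energy stands 19.6 kcal/mol above the minimum at the product end of the path. The reaction has a 7.3 kcal/mol reaction energy in electronic energy between the minima at the two ends of the path at B3LYP-D3(BJ)/def2-SVP in the gas phase.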